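What sits on the reacting atoms? In the borane `C[B:1](Cl)[Cl:8]`, B1 carries a methyl group and two chlorines, one of them Cl8. In the alkyne `[CH:9]#[CH:4]`, a triple bond joins C9 and C4, and each of these carbons carries one hydrogen and no other group.

What is drawn between these two molecules? The step reads `[CH:9]#[CH:4].C[B:1](Cl)[Cl:8]>>C[B:1](Cl)/[CH:9]=[CH:4]\[Cl:8]`. The step drawn here, read from left to right, is a haloboration of an alkyne, boron and the halogen adding to one side over four centres.

Which bonds change? C9-B1 forms, with the boron going to C9. C4-Cl8 forms, with the chlorine going to C4. B1-Cl8 breaks.

What is new in the product `C[B:1](Cl)/[CH:9]=[CH:4]\[Cl:8]`? C9 now bears B1 and its hydrogen, C4 bears Cl8 and its hydrogen, and C9-C4 is a double bond. B1 holds C9 in the place of Cl8.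

B3LYP-D3(BJ)/def2-SVP for energies, geometries and harmonic frequencies alike, ideal gases at 298.15 K and 1 atm each; in this class two molecules meet at the saddle point, and barriers count from the separated molecules. To the electronic barrier are added the changes in zero-point energy and thermal enthalpy and the entropy term, which is minus the temperature times the change in entropy. This step has an electronic barrier of 16.7 kcal/mol; in free energy it stands at 28.5 kcal/mol: a correction of +11.8 kcal/mol. Two molecules become one unit at the saddle point, so free motion turns into vibration: the entropy term alone comes to +11.8 kcal/mol. The class is counted over 59 steps: their median correction is +12.3 kcal/mol, and four in five of them fall between +10.4 kcal/mol and +13.9 kcal/mol; the step told here lies inside that range. Adding 12.3 kcal/mol to the electronic barrier of each of these steps gave the one in free energy to within 1.9 kcal/mol in at least four cases in five: the margin to keep. Here: 16.7 kcal/mol plus 12.3 kcal/mol makes 29.0 kcal/mol, against 28.5 kcal/mol computed: 0.5 kcal/mol apart, inside the margin.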